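The case under discussion is the rearrangement `C[C:6](=O)[CH:2](C)[CH:9]=[C:3]=O>>C[C:6](=O)[CH:9]1[C:3](=O)[CH:2]1C`, in which an open-chain ketene bearing an acetyl group is set against a cyclopropanone. How high is the barrier, and what is the reaction energy? Barriers are counted from the reactant as the data set optimised it on its own; unless something else is named they are given in electronic energy, in the gas phase, at B3LYP-D3/TZVP. The energies are the RGD1 data set's own, at B3LYP-D3/TZVP; the set assigned the saddle point to this reaction with a trained classifier and reports no path followed from it at a DFT level; bond orders and charges are ours, at B3LYP-D3(BJ)/def2-SVP on the data set's geometries.

The solution begins with the drawn structures. In the reactant, C2 is a saturated carbon that holds a methyl group, the acetyl carbon C6 and the ketene carbon C9; C9 is in turn doubly bonded to the ketene carbonyl carbon C3. In the product, C9, C3 and C2 are bonded to one another in a small ring, C3 remains a carbonyl carbon, and the acetyl group stands on C9. Setting the two pictures side by side gives the list of changes. C2-C3 forms and closes the ring. C6-C9 forms, and C2-C6 breaks, so the acetyl group has changed its place between neighbouring carbons. C9-C3 drops to a single bond. The reacting atoms C2, C6, C9 and C3 form a ring of four atoms at the transition state.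

Several questions are then open. What are the distances of the acetyl carbon to its old and its new partner at the saddle point, and what is the distance across the closing ring? For this case the calculation gives 1.59 Å for C2-C3 and 1.73 Å for C6-C9 and 1.69 Å for C2-C6 at the transition state.

How much bonding do these contacts carry? A word on definitions is needed here: the bond orders are of Wiberg's kind, in the IAO basis and the charges are IAO charges, at B3LYP-D3(BJ)/def2-SVP on the data set's geometries. The calculation assigns C2-C3 with a bond order of 0.74 at the transition state, C6-C9 with a bond order of 0.61 and C2-C6 with a bond order of 0.65. The former ketene double bond appears as C9-C3 with a bond order of 1.22.

How far has each bond come, as a share of its own change between reactant and product? On the two forming bonds: C2-C3 has made 74% of its change in bond order, and C6-C9 has made 63% of its change in bond order. On the breaking bond: C2-C6 has made 31% of its change in bond order. Set against each new bond in turn, C2-C3 is further along than C2-C6 at the transition state, and C6-C9 is further along than C2-C6 at the transition state. Where does the saddle point stand as a whole? By the calculation, the three forming and breaking bonds have made 56% of their change in bond order on average at the transition state, and the transition state is central.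

How high is the climb for a step that moves an acetyl group and closes the cyclopropanone ring at one saddle point? The calculation gives a 77.6 kcal/mol barrier in electronic energy at B3LYP-D3/TZVP in the gas phase (above the reactant as the data set optimised it on its own). How do the two sides stand in energy? The calculation gives a reaction energy of 19.0 kcal/mol in electronic energy at B3LYP-D3/TZVP in the gas phase (between the molecules of the two sides, each as the data set optimised it on its own). For the way back, the ring opening with return of the acetyl group, it gives a reverse barrier of 58.6 kcal/mol in electronic energy at B3LYP-D3/TZVP in the gas phase (above the product as the data set optimised it on its own).

In short: a barrier of 77.6 kcal/mol in electronic energy at B3LYP-D3/TZVP in the gas phase (above the reactant as the data set optimised it on its own); a reaction energy of 19.0 kcal/mol in electronic energy at B3LYP-D3/TZVP in the gas phase (between the molecules of the two sides, each as the data set optimised it on its own).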